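`NC[C:9](=O)[CH2:2][CH3:5]`

Study note: one ketone that falls apart. C9 is the carbonyl carbon: it holds the oxygen, an aminomethyl group on one side and an ethyl group on the other. C2 is the methylene of that ethyl group, bonded directly to C9. C5 is the methyl carbon next to C2, and H5 is one of its three hydrogens. The reaction as drawn is `NC[C:9](=O)[CH2:2][CH3:5]>>NC[CH:9]=O.[CH2:5]=[CH2:2]`.

Reading the two sides against each other, H5 leaves C5 and lands on C9: C5-H5 breaks and C9-H5 forms. C2-C9 breaks too, and C2-C5 rises to a double bond. C2 and C5 leave as ethylene, `[CH2:5]=[CH2:2]`, and C9 keeps its oxygen and its aminomethyl group in `NC[CH:9]=O`. The carbon-oxygen bond and the aminomethyl group stay off the list of bonds that change. The reacting atoms C9, C2, C5 and H5 form a ring of four atoms at the transition state.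

What would one expect from these structures alone? The forecaster reasoned that a hydrogen shift through four centres would be electronically poorly matched. It reasoned that the hydrogen would have to move between two carbons tied to each other through the breaking bond. The forecaster assumed that the ring would be tight. The forecaster thought the carbonyl group would help a little by taking the hydrogen on its carbon. The forecaster judged the aminomethyl group a spectator. The forecaster concluded that the barrier should sit somewhat below that of a pure alkane elimination through four centres.

Within the motion, the light hydrogen should move first: C5-H5 should stretch while C2-C9 would still be largely intact, and the heavy C2-C9 bond should give way only then. The forecaster judged the step strongly endothermic in character, since a strong carbon-carbon single bond would be traded for a pi bond and a weak carbon-hydrogen bond on C9. It expected a late transition state that would look like the products. A single stage through one transition state was expected, with no intermediate along the way.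

Now the calculation. For all the energies below: what follows is electronic energy at B3LYP-D3(BJ)/def2-SVP in the gas phase wherever nothing else is named, with each barrier counted from the minimum at the reactant end of the path. Likewise for the bonds: by bond order is meant the Wiberg bond order in the IAO basis, by charge the IAO charge. Three bonds are worth tracking from here on: C9-H5, C5-H5 and C2-C9. The opening look goes to a point near the start of the stretch. 4% into the stretch of the path in which the bonds change, the electronic energy at B3LYP-D3(BJ)/def2-SVP in the gas phase stands at 26.3 kcal/mol above the minimum at the reactant end of the path; C9-H5 is 1.85 Å long (bond order 0.05), C5-H5 is 1.11 Å long (0.90), C2-C9 is 1.62 Å long (0.90).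

Where on the path does the transition state lie? The transition state lies at 45% of the stretch of the path in which the bonds change. How high does it stand? The climb comes out as a barrier of 79.4 kcal/mol in electronic energy above the minimum at the reactant end of the path at B3LYP-D3(BJ)/def2-SVP in the gas phase. Right beside it stands a barrier of 82.2 kcal/mol in electronic energy above the minimum at the reactant end of the path at ωB97M-V/def2-TZVP//B3LYP-D3(BJ)/def2-SVP in the gas phase. The blind forecast of 78.0 kcal/mol for the barrier in electronic energy above the minimum at the reactant end of the path at B3LYP-D3(BJ)/def2-SVP in the gas phase lies 1.4 kcal/mol under the calculated value and counts as a hit.

Do the bonds change together or one after the other? For the two bonds of H5, C5-H5 reaches half of its change at 36% of the stretch of the path in which the bonds change, and C9-H5 reaches half of its change at 38% of that stretch. For the carbon-carbon bond on C9, C2-C9 reaches half of its change at 52% of that stretch. As for the sequence, the blind forecast that C5-H5 would change before C2-C9 along the path has the numbers leaning its way: they put C5-H5 ahead, though not by enough on every measure for a firm call.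

Next, how the three bonds compare at the saddle point. At the transition state, C2-C9 is less advanced than C9-H5, and at the transition state, C2-C9 is less advanced than C5-H5. The blind forecast that the transition state would be late holds: judged by how far the bond changes have come, the transition state is late. About the overall shape of the path, the forecast that the path would run in one stage holds: the path has a single stage.

What remains is the molecule at that point, with the same three bonds to read. 45% into the stretch of the path in which the bonds change, the electronic energy at B3LYP-D3(BJ)/def2-SVP in the gas phase stands at 79.4 kcal/mol above the minimum at the reactant end of the path; C9-H5 is 1.26 Å long (bond order 0.60), C5-H5 is 1.64 Å long (0.24), C2-C9 is 1.82 Å long (0.58). The point at 45% of that stretch is not the path's end: its energy stands 52.6 kcal/mol above the minimum at the product end of the path. The calculation gives a 26.8 kcal/mol reaction energy in electronic energy between the minima at the two ends of the path at B3LYP-D3(BJ)/def2-SVP in the gas phase.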